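Two new bonds have to be made in `O=c1o[cH:7][cH:4][cH:3][c:9]1Cl.[CH:8]#[CH:2]>>O=C1O[C@@H:7]2[CH:4]=[CH:3][C@@:9]1(Cl)[CH:8]=[CH:2]2`: C9-C8, from the ring carbon that bears the chlorine to one alkyne carbon, and C7-C2, from the ring carbon next to the ring oxygen to the other alkyne carbon. The rest of the work is a shuffle of the bonds already there. C9-C3 and C4-C7 drop to single bonds, C3-C4 rises to a double bond, and C8-C2 drops to a double bond.

Now change one thing on the alkyne partner. In `O=c1o[cH:7][cH:4][cH:3][c:9]1Cl.c1coc([C:2]#[CH:8])n1>>O=C1O[C@H:7]2[CH:4]=[CH:3][C@:9]1(Cl)[CH:8]=[C:2]2c1ncco1` the hydrogen on C2 is replaced by an oxazol-2-yl group, and the ring partner stays exactly as it was. The group sits directly on an atom that gains a bond: C2 is the end that joins C7, while C8 keeps its hydrogen and joins C9.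

That leaves a few plain questions for anyone planning this cycloaddition. What does the swap do to the barrier? What happens at the bond next to the group, and at the bond at the other end of the alkyne? Where does each reaction finish?

Unless something else is named, an energy here is an electronic energy at ωB97M-V/def2-TZVP on geometries from B3LYP-D3(BJ)/def2-SVP in the gas phase, and a barrier is counted from the separated molecules. With the swap made, from the hydrogen member to the oxazol-2-yl member the barrier in electronic energy above the separated molecules at ωB97M-V/def2-TZVP//B3LYP-D3(BJ)/def2-SVP in the gas phase goes down by 4.2 kcal/mol, from 21.9 kcal/mol to 17.7 kcal/mol.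

Next come the two transition states. By bond order is meant the Wiberg bond order in the IAO basis, by charge the IAO charge, at B3LYP-D3(BJ)/def2-SVP. The group stands on C2. The bonds to ask about are C7-C2, then C9-C8. How do those two compare in the oxazol-2-yl member? There, C7-C2 and C9-C8 are about equally far along at the transition state of the oxazol-2-yl member. Setting the two members side by side, the two members are about the same in the share of its change in bond order that C9-C8 has made, the share of its change in bond order that C7-C2 has made, the charge on C9, the charge on C7 and the charge on C8, all at the transition state. And where on the path do these saddle points stand? In the calculation, the transition state is early in both members.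

The atom carrying the group is the one still to look at. At that carbon, the charge on C2 at the transition state of the oxazol-2-yl member, -0.07 e, is more positive than that at the transition state of the hydrogen member, -0.20 e.

At the end of the path stands a bicyclic product in each case, and the reaction energy in electronic energy between the separate, relaxed molecules of the two sides at ωB97M-V/def2-TZVP//B3LYP-D3(BJ)/def2-SVP in the gas phase for the oxazol-2-yl member, -44.5 kcal/mol, is lower than that for the hydrogen member, -39.1 kcal/mol.

A careful reader will also want the pair with the method behind the geometries. For that method, the barrier in electronic energy above the separated molecules at B3LYP-D3(BJ)/def2-SVP in the gas phase for the hydrogen member, 17.9 kcal/mol, is higher than that for the oxazol-2-yl member, 13.4 kcal/mol.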